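Which bonds have to be made and broken in `c1ccc([C@@H:8]([CH3:9])[O:1][CH:7]=[O:4])nc1>>c1ccc([CH:8]=[CH2:9])nc1.[O:1]=[CH:7][OH:4]`?

As drawn, from left to right, this step is an ester pyrolysis (syn elimination of an acid from a carboxylic or carbonic ester).

Read the labels with me and you will see that H9-O4 forms, while H9-C9 breaks and C8-O1 breaks. What is the molecule on the left? It is `[CH3:9][C@@H:8]([O:1][CH:7]=[O:4])c1ccccn1`, a formate ester in which O1 is the ester oxygen, joined to C8 and to the formyl carbon C7, and O4 is the carbonyl oxygen on C7. And on the right? You have two molecules: `C=Cc1ccccn1`, a pyridine bearing a vinyl group, and `O=CO`, formic acid.

Where is H9 on each side? In the ester it belongs to the methyl group at C9, and in the acid it sits on O4, which is now the hydroxyl oxygen. C9-C8 rises to a double bond, and that is the vinyl group of the product. What has become of the two oxygens? They have traded roles: O1-C7 rises to a double bond, and C7-O4 drops to a single bond.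

What else stands at the reacting atoms? C7 carries a hydrogen as its substituent. C8 carries the pyridine ring, attached through the ring carbon next to nitrogen, and C8 is a stereocentre in the ester and none in the vinyl product. At the transition state the reacting atoms form a ring of six atoms: H9, C9, C8, O1, C7 and O4.

Throughout this class one molecule becomes two; a reaction energy here is the product side's energy less the reactant side's, taken between the separate, relaxed molecules of the two sides; a single level serves throughout, B3LYP-D3(BJ)/def2-SVP in the gas phase, for geometries and harmonic frequencies too; each species counts as an ideal gas at 1 atm, 298.15 K. This step's reaction energy is 19.4 kcal/mol in electronic energy and 5.3 kcal/mol in free energy: a correction of -14.1 kcal/mol. -11.9 kcal/mol is the entropy term by itself: splitting one molecule into two trades vibration for translation and rotation; the remaining -2.2 kcal/mol of the correction comes from zero-point energy and thermal enthalpy. Over all 8,144 computed steps in which one molecule becomes two, whatever their class, none larger than 24 non-hydrogen atoms, the correction has a median of -15.1 kcal/mol, and four in five lie between -17.1 kcal/mol and -13.3 kcal/mol; without a class to go by, the estimate is the electronic reaction energy less 15.1 kcal/mol, give or take 2.0 kcal/mol. The margin is too narrow for some kinds of splitting, though, which take off about 18 kcal/mol. Narrowed to this class (226 counted steps) the median correction is -14.9 kcal/mol and four in five fall between -15.9 kcal/mol and -14.0 kcal/mol; this step lies inside that range. On a further step of the class the estimate of the reaction energy in free energy is its electronic reaction energy less 14.9 kcal/mol, give or take 1.0 kcal/mol (how far that range reaches from its median); both margins are on the correction between the two kinds of energy, neither on the level's own error. For this step the coarser estimate is 4.3 kcal/mol, the computed value 5.3 kcal/mol: 1.0 kcal/mol away, inside the coarser rule's margin of 2.0 kcal/mol. The class's rule yields 19.4 kcal/mol less 14.9 kcal/mol, that is 4.5 kcal/mol, and leaves 0.8 kcal/mol to the computed 5.3 kcal/mol: inside the class's margin of 1.0 kcal/mol; here the class's rule comes nearer.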